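In the reaction `c1(C)c([CH2:2][c:4]2cc3c(o2)ccc(C[C@@H]2C(NC(=O)O2)=O)c3)nc(-c2cc(ccc2)C)o1.c1cccc2c1C([N:8](C2=O)[O:3])=O>>O1[C@H](Cc2cc3c[c:4](oc3cc2)[CH:2]c2nc(-c3cccc(c3)C)oc2C)C(=O)NC1=O.c1c2C(=O)[N:8](C(=O)c2ccc1)[OH:3]`, which bonds change, how long are they at the saddle point, and what is the barrier?

Read left to right, the step is a hydrogen atom transfer to the phthalimide N-oxyl radical.

Answer: begin with the left side of the drawing. C2 is a methylene carbon that carries H2 and a second hydrogen. It is bonded through C4 to a benzofuran ring, and on its other side to an oxazole ring. That oxazole ring bears a methyl group on the neighbouring ring carbon and a methylphenyl group on the carbon between its nitrogen and oxygen. A five-membered ring with two carbonyl groups hangs through a further methylene group on the benzene part of the benzofuran. In the partner, O3 is the drawn radical centre. It is bonded to N8, and N8 stands between two carbonyl groups.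

On the right side, O3 carries the former H2 and C2 is drawn as a carbon radical with one hydrogen. So H2-O3 forms and C2-H2 breaks.

What are the two distances to H2 in the transition structure? The substrate has a C2-H2 distance of 1.09 Å at the reactant end. The calculation finds lengths of 1.31 Å for H2-O3 and 1.26 Å for C2-H2 in the transition state. The product side has an H2-O3 distance of 0.97 Å at the path's end.

What of the bonds next to the reacting atoms? C2-C4 ties the reacting carbon to the benzofuran ring, and N8-O3 ties the reacting oxygen to its nitrogen. Both are drawn single on both sides of the reaction. Do their lengths stay the same all the same? The computed structures have C2-C4 at 1.49 Å at the reactant end, a C2-C4 distance of 1.46 Å at the transition state and a C2-C4 distance of 1.39 Å in the path's last minimum. On the oxyl side there is an N8-O3 distance of 1.25 Å at the path's start, an N8-O3 distance of 1.31 Å at the saddle point and an N8-O3 distance of 1.36 Å at the product end of the path.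

How high, then, is the barrier, and what is the reaction energy?

The zero is the complex of both partners, with gas-phase electronic energy.

The origin of the energies and structures is OrbMol v2, which is a neural network potential. The potential was trained to match ωB97M-V/def2-TZVPD. A small network taught on like steps at the potential's target DFT level adjusted the electronic energies and left the geometries unchanged.

This step has a 17.1 kcal/mol barrier. Only one starting conformer and arrangement of the partners was followed.

Between its two sides the computation finds a -6.3 kcal/mol reaction energy between the path's two minima, with the products together as one complex. Zero-point energy is left out of the electronic energies, while a hydrogen moves in this step. Not drawn is a hydrogen bond at all three points, from a hydrogen on nitrogen that stays on its atom to a carbonyl oxygen (two bonds from N8).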